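`CC(C)(C)C1CC[C:5](=[O+:7][O-:6])CC1`

Look at the six-membered ring in front of you. A tert-butyl group sits on one ring carbon, and the ring carbon opposite it, C5, carries a chain of two oxygens. O7 is drawn with a double bond to C5 and bears the positive charge; O6 is bonded to O7 alone and bears the negative charge. Two ring methylene groups flank C5. Here is the step: `CC(C)(C)C1CC[C:5](=[O+:7][O-:6])CC1>>CC(C)(C)C1CC[C:5]2(CC1)[O:7][O:6]2`. The step drawn here, read from left to right, is a closure of a carbonyl oxide to a dioxirane. What has to change? C5-O6 forms. C5-O7 drops to a single bond. In the product you count a three-membered ring.

Now your questions. How high is the barrier to this closure? Does that number move when you change the kind of energy? And from which zero is it counted?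

Here the level is ωB97M-V/def2-TZVP//B3LYP-D3(BJ)/def2-SVP in the gas phase, energies are told in electronic energy and a barrier is measured from the reactant at its lowest located minimum, save where something else is named. On that footing the calculation finds a barrier of 19.1 kcal/mol at ωB97M-V/def2-TZVP//B3LYP-D3(BJ)/def2-SVP in the gas phase, in electronic energy, above the reactant at its lowest located minimum. What happens when you leave the bare electronic energy? The first stop on the ladder is a barrier of 18.6 kcal/mol at ωB97M-V/def2-TZVP//B3LYP-D3(BJ)/def2-SVP in the gas phase, in electronic energy with zero-point energy, above the reactant at its lowest located minimum. Next stands a barrier of 18.2 kcal/mol at ωB97M-V/def2-TZVP//B3LYP-D3(BJ)/def2-SVP in the gas phase, in enthalpy, above the reactant at its lowest located minimum. Then comes a barrier of 19.2 kcal/mol at ωB97M-V/def2-TZVP//B3LYP-D3(BJ)/def2-SVP in the gas phase, in free energy (harmonic, 1 atm), above the reactant at its lowest located minimum. And the standard state? Change it and you read a barrier of 19.2 kcal/mol at ωB97M-V/def2-TZVP//B3LYP-D3(BJ)/def2-SVP in the gas phase, in free energy (harmonic, 1 M), above the reactant at its lowest located minimum.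

What about the soft vibrations? The treatment of low modes after Grimme gives each vibration an entropy between that of a harmonic oscillator and that of a free rotor, closer to the rotor the softer the vibration, while zero-point energy and enthalpy stay harmonic. That treatment leads to a barrier of 19.1 kcal/mol at ωB97M-V/def2-TZVP//B3LYP-D3(BJ)/def2-SVP in the gas phase, in free energy (low modes after Grimme, 1 atm), above the reactant at its lowest located minimum. At the other standard state you find a barrier of 19.1 kcal/mol at ωB97M-V/def2-TZVP//B3LYP-D3(BJ)/def2-SVP in the gas phase, in free energy (low modes after Grimme, 1 M), above the reactant at its lowest located minimum.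

From where do you count? So far, the zero has been the reactant at its lowest located minimum. The path has a starting point of its own, and from there the calculation has a barrier of 19.1 kcal/mol at ωB97M-V/def2-TZVP//B3LYP-D3(BJ)/def2-SVP in the gas phase, in electronic energy, above the minimum at the reactant end of the path.

Where does the step lead? The closure has a -21.0 kcal/mol reaction energy at B3LYP-D3(BJ)/def2-SVP in the gas phase, in electronic energy, between the minima at the two ends of the path. The step shows a -25.3 kcal/mol reaction energy at ωB97M-V/def2-TZVP//B3LYP-D3(BJ)/def2-SVP in the gas phase, in electronic energy, between the minima at the two ends of the path.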